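`C[n:5]1[n:2][c:9](-c2ccc(C#N)cc2)[o:4][c:6]1=O`

Look at the ring before anything else. It has five atoms: N5, N2, C9, O4 and C6. N5 carries a methyl group, C9 carries a phenyl ring with a cyano group at its para position, and C6 sits between N5 and O4 with a carbonyl oxygen on it. Here is the step as drawn: `C[n:5]1[n:2][c:9](-c2ccc(C#N)cc2)[o:4][c:6]1=O>>C[N-:5][N+:2]#[C:9]c1ccc(C#N)cc1.O=[C:6]=[O:4]`. The step drawn here, read from left to right, is a loss of carbon dioxide from a 1,3,4-oxadiazol-2(3H)-one to a nitrile imine. Which bonds go? Two bonds break, C9-O4 and N5-C6, and C6 leaves with both its oxygens.

What would you predict with only these structures in hand? The forecaster reasoned that carbon dioxide would be a very stable fragment to release. The forecaster argued that the nitrile imine would be a high-energy dipole with only partial help from the aryl ring. The forecaster concluded that the step should be clearly uphill in electronic energy. The forecaster pictured the ring distorting considerably before the new fragments paid anything back. The barrier should therefore stand above the reaction energy. The aryl ring and its cyano group should lower that barrier a little.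

So how high is the climb? Let us fix the terms: unless something else is named, an energy here is an electronic energy at ωB97M-V/def2-TZVP on geometries from B3LYP-D3(BJ)/def2-SVP in the gas phase, and a barrier is counted from the reactant at its lowest located minimum. On that footing, the calculation gives a 62.5 kcal/mol barrier in electronic energy above the reactant at its lowest located minimum at ωB97M-V/def2-TZVP//B3LYP-D3(BJ)/def2-SVP in the gas phase. The blind forecast of 38.0 kcal/mol for the barrier in electronic energy above the reactant at its lowest located minimum at ωB97M-V/def2-TZVP//B3LYP-D3(BJ)/def2-SVP in the gas phase was 24.5 kcal/mol too low.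

Does that figure stay put at other levels? On the geometries optimised at B3LYP-D3(BJ)/def2-SVP, the saddle point's and those of the minima on both sides, the barrier in electronic energy above the reactant at its lowest located minimum in the gas phase comes to 55.7 kcal/mol at B3LYP-D3(BJ)/def2-SVP, 61.9 kcal/mol at PBE0-D3(BJ)/def2-SVP, 60.0 kcal/mol at ωB97X-D/6-311+G(d,p) and 62.5 kcal/mol at ωB97M-V/def2-TZVP. Take the geometry's own level as your reference: going from B3LYP-D3(BJ)/def2-SVP to PBE0-D3(BJ)/def2-SVP//B3LYP-D3(BJ)/def2-SVP, in electronic energy in the gas phase, raises the barrier, counted from the reactant at its lowest located minimum, by 6.2 kcal/mol. Going from B3LYP-D3(BJ)/def2-SVP to ωB97X-D/6-311+G(d,p)//B3LYP-D3(BJ)/def2-SVP, in electronic energy in the gas phase, raises the barrier, counted from the reactant at its lowest located minimum, by 4.3 kcal/mol.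

And where does the step lead? The path ends with a 49.0 kcal/mol reaction energy in electronic energy between the minima at the two ends of the path at ωB97M-V/def2-TZVP//B3LYP-D3(BJ)/def2-SVP in the gas phase. Next comes a 42.6 kcal/mol reaction energy in electronic energy between the minima at the two ends of the path at B3LYP-D3(BJ)/def2-SVP in the gas phase. Beside these stands a 54.5 kcal/mol reaction energy in electronic energy between the separate, relaxed molecules of the two sides at ωB97M-V/def2-TZVP//B3LYP-D3(BJ)/def2-SVP in the gas phase. The blind forecast of 22.0 kcal/mol for the reaction energy in electronic energy between the separate, relaxed molecules of the two sides at ωB97M-V/def2-TZVP//B3LYP-D3(BJ)/def2-SVP in the gas phase was 32.5 kcal/mol too low.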